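A: The forecaster saw the drawn structures, the bonds that change, the level and the medium. It saw no energy, no length and no bond order from the calculation.

B: What do the drawings say by themselves?

A: The reactant is `C[C:6](=O)[C@@:2]1(C)[CH2:3][C@@H:1]1C`, a three-membered ring of C1, C2 and C3. C2 carries the acetyl group through C6, and a methyl group. C1 carries a methyl group and C3 is the methylene. The product is `C[C:6](=O)[C@@H:1](C)[C:2](C)=[CH2:3]`, an open chain.

B: Then the acetyl carbon changes its place.

A: Yes. C2-C6 breaks and C1-C6 forms. The ring bond C1-C3 breaks, and C2-C3 rises to a double bond.

B: How did the forecaster get from there to a barrier?

A: The forecaster reasoned that this is an acyl shift tied to ring opening, and that it would have no favourable orbital pathway. It expected the ring bond to stretch and the carbonyl group then to bridge between C2 and C1. The forecaster thought that the substituents would steady the developing radical character and that opening the ring would help as well. Even so, it expected the cleavage of a ring bond to be costly, with only partial compensation from the forming bond. The forecaster judged the acyl carbon a poor bridging atom, and it guessed its barrier from these costs.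

B: And the geometry?

A: The forecaster reasoned that stretching C1-C3 would unlock the rest, so this bond should be mostly gone at the transition state. It pictured C6 roughly symmetric between C2 and C1, so that C2-C6 would be only partly stretched. One bond mostly gone and another only partly would, to the forecaster, make a central transition state.

B: Now the calculation. Take the ring bond.

A: The optimised structures have C1-C3 at 1.49 Å at the reactant end of the path and C1-C3 at 2.20 Å at the transition state. On this distance, the forecast of 2.30 Å for C1-C3 is 0.10 Å longer than the calculated value and counts as a hit.

B: What about the bond that the acetyl group leaves?

A: It starts with C2-C6 at 1.51 Å at the reactant end of the path, and the saddle point shows C2-C6 at 1.58 Å at the transition state. The forecast of 2.00 Å for C2-C6 is 0.42 Å longer than the calculated value.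

B: Where is C6 relative to its new partner?

A: C1-C6 at the transition state, 1.60 Å, and C2-C6, 1.58 Å, are about the same. The reacting atoms form a ring of four atoms there.

B: Lengths are one measure. How far have the bonds changed?

A: A word on the measure: the bond orders are of Wiberg's kind, in the IAO basis and the charges are IAO charges, at B3LYP-D3(BJ)/def2-SVP. By it, C1-C3 has made 63% of its change in bond order at the transition state, and C2-C6 has made 22% of its change in bond order. For the new bond, C1-C6 has made 81% of its change in bond order.

B: Does C2-C3 show anything yet?

A: The computed saddle point has C2-C3 with a bond order of 1.40. Over the whole set, the three forming and breaking bonds have made 55% of their change in bond order on average.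

B: That brings us to the look of the transition state.

A: The blind forecast that the transition state would be central holds: the saddle point is central.

B: Is there any pause along the way?

A: Along the path the bonds change in one stage.

B: Then the energies. What is the convention?

A: For the energies, what follows is electronic energy at ωB97M-V/def2-TZVP on geometries from B3LYP-D3(BJ)/def2-SVP in the gas phase wherever nothing else is named, with each barrier counted from the minimum at the reactant end of the path.

B: How do the two ends compare?

A: Between them lies a 0.0 kcal/mol reaction energy in electronic energy between the minima at the two ends of the path at ωB97M-V/def2-TZVP//B3LYP-D3(BJ)/def2-SVP in the gas phase.

B: And how high is the climb?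

A: The calculation finds an 80.8 kcal/mol barrier in electronic energy above the minimum at the reactant end of the path at ωB97M-V/def2-TZVP//B3LYP-D3(BJ)/def2-SVP in the gas phase. As to that height, the blind forecast of 49.0 kcal/mol for the barrier in electronic energy above the minimum at the reactant end of the path at ωB97M-V/def2-TZVP//B3LYP-D3(BJ)/def2-SVP in the gas phase lies 31.8 kcal/mol under the calculated value.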